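`FC(F)[CH2:9][OH:3].CC/[CH:1]=[N:8]/C>>FC(F)[CH:9]=[O:3].CC[CH2:1][NH:8]C`

`C1CC1[CH2:9][OH:3].CC/[CH:1]=[N:8]/C>>C1CC1[CH:9]=[O:3].CC[CH2:1][NH:8]C`

The two reactions drawn here belong to one class: read from left to right, each is an uncatalysed transfer of two hydrogens from an alcohol to an imine.

The imine is the same in the difluoromethyl member and the cyclopropyl member: C1 is double-bonded to N8, C1 also carries an ethyl group and one hydrogen, and N8 also carries a methyl group. The alcohol carbon looks alike in both members as well: C9 bears the oxygen O3, which holds the hydrogen H3, and C9 also bears the hydrogen H9 and one further hydrogen. In both members, two bonds form and two break. H9-C1 and H3-N8 form, while H9-C9 and O3-H3 break. C1-N8 drops to a single bond, and C9-O3 rises to a double bond. The one group that is changed sits directly on C9, a reacting atom that gives up H9. In the difluoromethyl member, that group is a carbon bearing two fluorines and one hydrogen. In the cyclopropyl member, it is a ring of three carbons, joined through one ring carbon. The products are an aldehyde and a secondary amine. The amine is the same in both members: N8 bears a propyl group, a methyl group and the former H3. Each aldehyde has C9 double-bonded to O3 and still carries the changed group on C9.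

Both kinds of energy rest on the geometries computed at B3LYP-D3(BJ)/def2-SVP, and the harmonic frequencies are computed there too; at 1.0 kcal/mol or less a gap counts as too close to call; a barrier means, for both members, the height above the separated molecules; the numbers compared are barriers at B3LYP-D3(BJ)/def2-SVP in the gas phase; a free energy here means 298.15 K and an ideal gas at 1 atm for every molecule; at the saddle point the two molecules move as one: of two molecules' translation and rotation only one molecule's is left, and the free energy counts that loss where the electronic energy does not.

In electronic energy, the difluoromethyl member has a barrier of 16.9 kcal/mol and the cyclopropyl member one of 19.5 kcal/mol; the difluoromethyl member's is the lower by 2.6 kcal/mol.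

The barriers in free energy are 28.1 kcal/mol for the difluoromethyl member and 29.5 kcal/mol for the cyclopropyl member: the difluoromethyl member has the lower barrier, by 1.4 kcal/mol.

The barriers move by +11.2 kcal/mol for the difluoromethyl member and by +10.0 kcal/mol for the cyclopropyl member between electronic energy and free energy; the gap, the cyclopropyl member's barrier less the difluoromethyl member's, goes from +2.6 kcal/mol to +1.4 kcal/mol: a move of 1.2 kcal/mol.

Across 192 counted pairs of 189 reactions in this class, a barrier's move has a median size of 10.4 kcal/mol, a gap's move one of 0.4 kcal/mol, and eight of ten gaps move by no more than 1.0 kcal/mol; of the 103 pairs with a called gap in electronic energy the order is the same in free energy for 88, the other way round for none and too close to call for 15; this pair is among those counted.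

As for a further pair of this class, the gap in free energy is usually found within 1.0 kcal/mol of the gap in electronic energy; a single barrier is another matter: its median move, 10.4 kcal/mol, is at least twice the gap's, 0.4 kcal/mol; these numbers are on the change of the kind of energy alone, not on how true the harmonic treatment is.

This pair's own move of the gap, 1.2 kcal/mol, lies beyond the 1.0 kcal/mol that covers eight cases of ten; and the order stands: the lower barrier is the difluoromethyl member's in electronic energy and in free energy.

How often such an estimate holds was counted on some computed cases of the class; for further cases it may hold less often.

The electronic barriers are better taken from ωB97M-V/def2-TZVP, which on the same geometries gives 27.6 kcal/mol for the difluoromethyl member and 29.2 kcal/mol for the cyclopropyl member. In free energy, by the same corrections as above, they become 38.8 kcal/mol for the difluoromethyl member and 39.2 kcal/mol for the cyclopropyl member, so there the two barriers are too close to rank.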